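`COC(=O)[N-:6]/[N+:9](C)=[N:3]/C.CS[C:4]#[C:7]C`

Five atoms make up the ring in which the bonds change: N3, N9 and N6 from one partner, C4 and C7 from the other. The step as drawn is `COC(=O)[N-:6]/[N+:9](C)=[N:3]/C.CS[C:4]#[C:7]C>>COC(=O)[N:6]1[N:9](C)[N:3](C)[C:4](SC)=[C:7]1C`. As drawn, from left to right, this step is a 1,3-dipolar cycloaddition of an azimine to an alkyne.

Read the first reactant, `C/[N:3]=[N+:9](\C)[N-:6]C(=O)OC`, along its chain of three nitrogens. N9 stands in the middle, bears a methyl group and carries the formal positive charge. N6 lies at one end of the chain, with the formal negative charge and the ester group. N3 lies at the other end, joined to N9 by a double bond in the drawing and bearing a methyl group of its own.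

The second reactant, `C[C:7]#[C:4]SC`, has a triple bond between C4 and C7. C4 holds a sulfur atom, which in turn holds a methyl group, and C7 holds a plain methyl group.

The drawn product, `COC(=O)[N:6]1[C:7](C)=[C:4](SC)[N:3](C)[N:9]1C`, shows what has to happen. Two bonds form, N3-C4 and N6-C7, and they join the ends of the nitrogen chain to the two carbons. In the drawing a double bond now joins C4 and C7, and N9 has single bonds to N3 and N6, with no formal charges left.

To follow the two new bonds along the path, two conventions are needed. Unless something else is named, an energy here is an electronic energy at B3LYP-D3(BJ)/def2-SVP in the gas phase, and a barrier is counted from the complex of the two partners. By bond order is meant the Wiberg bond order in the IAO basis, by charge the IAO charge. The atoms to look at are N3 with C4 and N6 with C7: 1% into the stretch of the path in which the bonds change, the electronic energy at B3LYP-D3(BJ)/def2-SVP in the gas phase stands at 12.3 kcal/mol above the complex of the two partners; N3-C4 is 2.69 Å long (bond order 0.05), N6-C7 is 2.58 Å long (0.06).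

Where along this stretch does the transition state lie? The transition state lies at 44% of the stretch of the path in which the bonds change. Judged by how far the bond changes have come, the transition state is early.

How high is the transition state? The climb to this saddle point comes out as a barrier of 21.7 kcal/mol in electronic energy above the complex of the two partners at B3LYP-D3(BJ)/def2-SVP in the gas phase. Beside it stands a barrier of 24.5 kcal/mol in electronic energy above the complex of the two partners at ωB97M-V/def2-TZVP//B3LYP-D3(BJ)/def2-SVP in the gas phase.

Do N3-C4 and N6-C7 change together, or does one bond go through its change after the other? Along the path N6-C7 and N3-C4 change together. Along the path the bonds change in one stage. Bond by bond, N3-C4 is half changed at 59% of the stretch of the path in which the bonds change, and N6-C7 is half changed at 59% of that stretch.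

Turn to N3-C4 and N6-C7 once more: 97% into the stretch of the path in which the bonds change, the electronic energy at B3LYP-D3(BJ)/def2-SVP in the gas phase stands at 24.1 kcal/mol below the complex of the two partners; N3-C4 is 1.51 Å long (bond order 0.99), N6-C7 is 1.56 Å long (0.94). The point at 97% of that stretch is not the path's end: its energy stands 19.5 kcal/mol above the minimum at the product end of the path. The step has a reaction energy of -43.6 kcal/mol in electronic energy between the minima at the two ends of the path at B3LYP-D3(BJ)/def2-SVP in the gas phase.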